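`COC(=O)C[N:5]=[N+:4]=[N-:6].CO/[CH:2]=[CH:8]/C>>COC(=O)C[N:5]1[N:4]=[N:6][C@H:8](C)[C@H:2]1OC`

`COC(=O)C[N:5]=[N+:4]=[N-:6].C/[CH:2]=[CH:8]/C>>COC(=O)C[N:5]1[N:4]=[N:6][C@H:8](C)[C@H:2]1C`

The pair shown is made of two reactions of a single class: each time, from left to right as drawn, a 1,3-dipolar cycloaddition of an azide to an alkene.

One swap separates the two: the group on C2 is methoxy in the methoxy member and methyl in the methyl member. Left-hand side, in each member: two separate molecules. One is the azide, a chain N5, N4, N6, with N5 carrying the methylene of the ester group, a formal positive charge on N4 and a formal negative charge on N6. The other is an open-chain alkene with its double bond between C2 and C8. Right-hand side, in each member: one molecule with no formal charges, built around a ring of five atoms, running N5, N4, N6, C8, C2 and back to N5. Two new bonds are there that the left-hand side lacks, and they are the same in both members: N5-C2 forms and N6-C8 forms. C2-C8 drops to a single bond and N5-N4 drops to a single bond. Every atom pair joined on the left is still joined on the right. The swapped group sits directly on an atom whose bonds change: on the left on the alkene carbon C2, on the right on the ring carbon C2, now bonded to N5. The methoxy group is attached to C2 through its oxygen, the methyl group through its carbon.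

The structures of reactants and products were optimised once, in the gas phase, and both media use them; a difference of 1.0 kcal/mol or less is too close to call; above that, the lower reaction energy is the more negative or less positive one; the reaction energies compared are electronic ones, from the single level B3LYP-D3(BJ)/def2-SVP; for both members the reaction energy is taken between the separate, relaxed molecules of the two sides, right-hand side less left-hand side.

For the reaction energy in the gas phase the calculation returns -30.9 kcal/mol for the methoxy member and -31.4 kcal/mol for the methyl member; the two differ by 0.5 kcal/mol: too close to call.

In a conductor-like polarizable continuum model of acetonitrile the reaction energy of the methoxy member is -31.3 kcal/mol and that of the methyl member -32.9 kcal/mol; the difference comes to 1.6 kcal/mol, and the lower value belongs to the methyl member.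

Run the methyl member's reaction forwards and the methoxy member's backwards, on paper: the energy of that exchange is the methyl member's reaction energy less the methoxy member's.

The shifts from the gas phase to the conductor-like model of acetonitrile are -0.4 kcal/mol (the methoxy member) and -1.5 kcal/mol (the methyl member); the difference between the two changes by 1.1 kcal/mol, from -0.5 kcal/mol to -1.6 kcal/mol.

For 837 counted pairs from 758 reactions of the class, the median sizes are 1.0 kcal/mol for the shift of a reaction energy and 0.5 kcal/mol for the change of a difference; in eight pairs out of ten the change stays at 1.3 kcal/mol or less; a lower member is named in the gas phase in 574 pairs; in the conductor-like model of acetonitrile that member stays lower in 505, gives way in 8, and the call is too close in 61; this pair was itself counted for the class.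

For one more pair from the class, no correction is applied: the difference in the gas phase is taken over in the conductor-like model of acetonitrile, and eight times out of ten that misses by 1.3 kcal/mol or less; the ranking is kept in 505 of 574 ranked pairs; one reaction energy alone shifts by 1.0 kcal/mol in the median, at least double the 0.5 kcal/mol of a difference; the 1.3 kcal/mol reflects how the differences scatter, not how accurate the continuum model is.

This pair: a change of 1.1 kcal/mol in the difference, within the 1.3 kcal/mol that covers eight pairs in ten; the call is too close in the gas phase; in the conductor-like model of acetonitrile the lower reaction energy belongs to the methyl member.

How often such an estimate holds was counted on some computed cases of the class; for further cases it may hold less often.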